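Take the reaction as drawn, `CCC/[C:4](C)=[S+:3]/[O-:6].C[C:5]#[CH:9]>>CCC[C@:4]1(C)[S:3][O:6][C:5](C)=[CH:9]1`, and name the bonds that have to be made: C4-C9 forms, O6-C5 forms, and no bond breaks outright. As drawn, from left to right, this step is a 1,3-dipolar cycloaddition of a sulfine (a thiocarbonyl oxide) to an alkyne.

What are you looking at on the left? The sulfine `CCC/[C:4](C)=[S+:3]/[O-:6]` gives you a chain of three atoms: C4, S3 and O6. C4 is double-bonded to S3, S3 carries the formal positive charge, and O6 carries the formal negative charge. O6 is bonded to S3 alone, and S3 has no substituent beyond C4 and O6.

What sits on C4? You find a methyl group and a propyl group there, and no hydrogen.

Now the other partner, `C[C:5]#[CH:9]`, which is propyne. C5 and C9 are joined by the triple bond. C5 bears a methyl group, and C9 bears a single hydrogen, so the two alkyne carbons are different.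

Which alkyne carbon goes to which end of the chain? The labels tell you. C9, the carbon with the hydrogen, bonds to C4, and C5, the carbon with the methyl group, bonds to O6.

Read the product, `CCC[C@:4]1(C)[S:3][O:6][C:5](C)=[CH:9]1`, and walk around its ring: from C4 to S3, from S3 to O6, from O6 to C5, from C5 to C9, and from C9 back to C4. That makes five ring atoms, with the sulfur and the oxygen as neighbours.

What happens to the bonds already there? C4-S3 drops to a single bond, and C9-C5 drops to a double bond. S3-O6 is drawn as a single bond on both sides of the arrow. The formal charges of the left-hand structure are gone from the product.

Look again at C4, and you see four single bonds: to S3, to C9, to the methyl group and to the propyl group. The product is drawn with a defined configuration at that carbon. C5 still carries its methyl group, and C9 still carries its hydrogen.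

Between reactants and product stands the saddle point, where the reacting atoms C4, S3, O6, C5 and C9 form a ring of five atoms.

At B3LYP-D3(BJ)/def2-SVP in the gas phase: electronic energies, counted from the complex of the two partners; a bond's progress is the share made of its change in Wiberg bond order between the path's two ends. The barrier comes to 21.3 kcal/mol, the reaction energy to -53.2 kcal/mol. The saddle point in numbers: C4-C9 2.15 Å (bond order 0.37) and O6-C5 2.28 Å (bond order 0.25). There the two forming bonds have come 30% of their way on the mean; in its class, 405 steps computed alike, the median is 30% and eight of ten lie between 28% and 31%: this step lies at that median. Up to a reaction energy of -57.5 kcal/mol, their median, these steps make up the more downhill half, with saddle points at a median of 29%; the other half at 30%: within a point of each other: in this class the two halves do not part; this step is of the less downhill half. Beside two other classes computed alike, from the most downhill on, each with its median reaction energy and the median of how far the bonds have come at its saddle points: this step's class, 405 steps: -57.5 kcal/mol, 30%; a transfer of two hydrogens from an amine borane to an imine, 36 steps: -19.1 kcal/mol, 38%; an electrocyclic ring opening of a cyclobutene, 210 steps: -9.5 kcal/mol, 45%. Eight of ten or more of the steps of this step's class keep within 2 points of its median; allow for as much on a next step of the class. A basis as small as def2-SVP describes oxidised sulfur poorly. On the same geometries the more reliable ωB97M-V/def2-TZVP gives this step a barrier of 27.9 kcal/mol and a reaction energy of -45.2 kcal/mol. At ωB97M-V/def2-TZVP the median reaction energy for this step's class would be about -50 kcal/mol in place of -57.5 kcal/mol.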